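`C[C:2](=[O:6])[N:1](C)[SiH2:9]c1ccccc1>>C/[C:2]([O:6][SiH2:9]c1ccccc1)=[N:1]\C`

`C[C:2](=[O:6])[N:1](C)[SiH2:9]C(F)(F)F>>C/[C:2]([O:6][SiH2:9]C(F)(F)F)=[N:1]\C`

The two reactions drawn here belong to one class: read from left to right, each is a 1,3-shift of a silyl group from nitrogen to oxygen.

One group differs between the two structures: the phenyl member has a phenyl ring on Si9, and the trifluoromethyl member has a trifluoromethyl group on that atom. The rest of the drawing is shared. Each reactant is an acetamide with silicon on its nitrogen. C2 carries a methyl group, is double-bonded to O6 and is single-bonded to N1. N1 carries a methyl group of its own and Si9. Besides the varied group, Si9 carries two hydrogens.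

The bond changes are the same in both reactions. The Si9-O6 bond forms and the Si9-N1 bond breaks, so a four-atom unit of Si9, N1, C2 and O6 holds all the reacting atoms. As drawn, N1-C2 rises to a double bond and C2-O6 drops to a single bond. The varied group stands directly on Si9, the atom that gains one bond and loses another, and its own bond to Si9 is drawn unchanged. In each product, C2 keeps its methyl group and is double-bonded to N1, which keeps its methyl group. C2 is single-bonded to O6, and O6 now carries Si9 with its two hydrogens and the varied group.

The two barriers have one kind of zero: the reactant at its lowest located minimum; the level B3LYP-D3(BJ)/def2-SVP and the gas phase hold for every barrier here; which barrier is the lower is said only for gaps over 1.0 kcal/mol; one set of geometries, from B3LYP-D3(BJ)/def2-SVP, serves both kinds of energy, and the harmonic frequencies come from there too; a zero-point-corrected energy holds the electronic energy and the zero-point energy of the harmonic vibrations.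

In electronic energy the calculation gives 14.3 kcal/mol for the phenyl member and 9.1 kcal/mol for the trifluoromethyl member; the gap is 5.2 kcal/mol, and the lower barrier is the trifluoromethyl member's.

The phenyl member comes to a barrier of 13.5 kcal/mol in the zero-point-corrected energy, the trifluoromethyl member to one of 8.9 kcal/mol; the gap is 4.6 kcal/mol, and the lower barrier is the trifluoromethyl member's.

The phenyl member's barrier moves by -0.8 kcal/mol from electronic energy to the zero-point-corrected energy, the trifluoromethyl member's by -0.2 kcal/mol; with its sign, as the trifluoromethyl member's barrier less the phenyl member's, the gap reads -5.2 kcal/mol and then -4.6 kcal/mol: a move of 0.6 kcal/mol.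

For the 244 pairs counted in this class, which 171 reactions make up, a barrier's move has a median size of 0.5 kcal/mol, a gap's move one of 0.2 kcal/mol, and eight of ten gaps move by no more than 0.3 kcal/mol; the order that is called in electronic energy, in 162 pairs, stands in the zero-point-corrected energy in 151, is turned round in none and is too close to call in 11; this pair is one of those counted.

As for a further pair of this class, the gap in the zero-point-corrected energy is estimated as the gap in electronic energy, plus or minus 0.3 kcal/mol in eight cases of ten; the barriers themselves move at least twice as far: 0.5 kcal/mol in the median against 0.2 kcal/mol; these numbers leave aside how near the harmonic treatment comes to the truth.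

For this pair the gap's move is 0.6 kcal/mol: beyond the 0.3 kcal/mol of eight in ten; the pair's order holds: the trifluoromethyl member has the lower barrier in electronic energy and in the zero-point-corrected energy.

How often such an estimate holds was counted on some computed cases of the class; for further cases it may hold less often.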